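I start with what is drawn. The reactant is `CC(N)(CO)C(N)=O`, with labels `CC(N)([C:3](N)=[O:2])[CH2:4][OH:6]`. One central carbon carries four groups: a methyl group, an amino group, the amide carbon C3 and the hydroxymethyl carbon C4. C3 bears its own amino group and the carbonyl oxygen O2. C4 bears H4 and the hydroxyl oxygen O6, and O6 bears H6. The product is `CC(N)([CH:4]=[O:6])[CH:3](N)[OH:2]`. I list the changes. C3-H4 forms. O2-H6 forms. C4-H4 breaks. O6-H6 breaks. On paper C4-O6 rises to a double bond and C3-O2 drops to a single bond. Two hydrogens move, each from the hydroxymethyl arm to the amide arm. The reacting atoms close a ring of six atoms at the transition state.

What would one expect from this alone? The forecaster reasoned that H6 would travel as a proton between the two oxygens and that H4 would travel as a hydride between the two carbons. It reasoned that both carbons hang on the same central carbon, so the hydride should have to cross a tight geometry. The forecaster judged the amide carbon a poor hydride acceptor. A costly climb was therefore expected. The forecaster thought O6-H6 would lengthen first and that O2-H6 would come after it. It reasoned that a partly protonated O2 should make C3 a readier acceptor, and that an alkoxide-like O6 should push H4 off C4. The forecaster pictured two distinguishable stages, proton then hydride. It expected a transition state close to the product, since the hydride should have a long way to go.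

Now I walk the path. Two conventions before anything else. On energies: barriers are counted from the minimum at the reactant end of the path; unless something else is named they are given in electronic energy, in the gas phase, at B3LYP-D3(BJ)/def2-SVP. On bonding: charges are IAO charges and bond orders are Wiberg bond orders in the IAO basis.

I look at the middle of the stretch and ask where each hydrogen stands. There, 51% into the stretch of the path in which the bonds change, the electronic energy at B3LYP-D3(BJ)/def2-SVP in the gas phase stands at 61.6 kcal/mol above the minimum at the reactant end of the path; C3-H4 is 1.73 Å long (bond order 0.19), O2-H6 is 1.05 Å long (0.64), C4-H4 is 1.33 Å long (0.64), O6-H6 is 1.58 Å long (0.22).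

Where is the top? The transition state comes at 63% of the stretch of the path in which the bonds change. The climb comes out as a 65.4 kcal/mol barrier in electronic energy above the minimum at the reactant end of the path at B3LYP-D3(BJ)/def2-SVP in the gas phase. Beside it stands a 68.2 kcal/mol barrier in electronic energy above the minimum at the reactant end of the path at ωB97M-V/def2-TZVP//B3LYP-D3(BJ)/def2-SVP in the gas phase. On the height: the blind forecast of 45.0 kcal/mol for the barrier in electronic energy above the minimum at the reactant end of the path at B3LYP-D3(BJ)/def2-SVP in the gas phase came out 20.4 kcal/mol too low.

Next I go past the top and check H4 between its two carbons. I find that 76% into the stretch of the path in which the bonds change, the electronic energy at B3LYP-D3(BJ)/def2-SVP in the gas phase stands at 62.0 kcal/mol above the minimum at the reactant end of the path; C3-H4 is 1.39 Å long (bond order 0.58), O2-H6 is 0.99 Å long (0.74), C4-H4 is 1.65 Å long (0.24), O6-H6 is 1.69 Å long (0.12).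

Which hydrogen moves when? I take the oxygen side against the carbon side. Along the path C4-H4 lags behind O6-H6. For the two new bonds, along the path O2-H6 changes before C3-H4.

And the two bonds to H6 against each other? The blind forecast that O6-H6 would change before O2-H6 along the path does not hold: along the path O2-H6 and O6-H6 change together.

How many stages does the path have? As to its shape, the forecast that the path would run in two stages does not hold: the path runs in one stage.

One question is left, the place of the saddle point. The forecast that the transition state would be late holds: judged by how far the bond changes have come, the transition state is late.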